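The bonds to make and break, by label, in `C[N:6]1[C:2](=[O:8])[C:10](=[O:9])[CH:4]=[C:1]1c1ccc(-c2ncco2)cc1>>C/[N:6]=[C:1](\c1ccc(-c2ncco2)cc1)[CH:4]=[C:10]=[O:9].[C-:2]#[O+:8]`: N6-C2 and C2-C10 break, and the drawing shows no bond forming between atoms that were apart. The step drawn here, read from left to right, is a loss of carbon monoxide from a pyrrole-2,3-dione to an imidoylketene. The reactant `C[N:6]1[C:2](=[O:8])[C:10](=[O:9])[CH:4]=[C:1]1c1ccc(-c2ncco2)cc1` is a five-membered ring of N6, C2, C10, C4 and C1. C2 and C10 are neighbouring carbonyl carbons: C2 carries O8 and is bonded to N6 and C10, while C10 carries O9 and is bonded to C2 and C4. N6 bears a methyl group. C4 bears one hydrogen and is doubly bonded to C1. C1 bears a benzene ring, and the para position of that ring carries an oxazole ring, attached through the oxazole carbon between its nitrogen and oxygen. C2 leaves with O8 as carbon monoxide, `[C-:2]#[O+:8]`, drawn with a formal minus charge on C2 and a formal plus charge on O8. C2-O8 rises to a triple bond. The other product, `C/[N:6]=[C:1](/[CH:4]=[C:10]=[O:9])c1ccc(-c2ncco2)cc1`, is an open chain running from N6 through C1 and C4 to C10 and O9. N6-C1 rises to a double bond, and N6 is now an imine nitrogen bearing the methyl group. C4-C1 drops to a single bond. C10-C4 rises to a double bond, and C10 ends up with two double bonds, one to C4 and one to O9. Every structure stays as optimised in the gas phase; a solvent model changes the energy alone; every barrier here is an electronic energy at B3LYP-D3(BJ)/def2-SVP; every barrier is taken from the reactant at its lowest located minimum. From a conductor-like polarizable continuum model of acetonitrile to the SMD (solvation model based on density) continuum model of acetonitrile this step's barrier goes from 50.8 kcal/mol to 52.4 kcal/mol; the shift with the change of model is +1.6 kcal/mol. With 245 steps of this class counted, the same change of model shifts the barrier by +1.6 kcal/mol in the median, and by +1.3 kcal/mol to +1.9 kcal/mol in eight of ten; this step, itself counted, lies within that span. If a further step of this class is in question, its barrier in the conductor-like model of acetonitrile plus 1.6 kcal/mol stands for the one in the SMD model of acetonitrile, the margin being 0.3 kcal/mol, the span's greatest distance from the median; what the margin covers is the shift's spread among the counted steps, not a model's error. Put to this step, the rule gives 50.8 kcal/mol plus 1.6 kcal/mol, or 52.4 kcal/mol: to the tenth the barrier computed in the SMD model of acetonitrile; the barrier in the conductor-like model of acetonitrile, left as it is, lies 1.6 kcal/mol from the value computed in the SMD model of acetonitrile.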